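The question is what this step does to its atoms and how it stands among the steps of its class. In the triazine `c1coc(-[c:3]2nc[cH:8][n:7][n:2]2)n1`, C3 carries an oxazole ring, joined through the oxazole carbon that lies between its oxygen and its nitrogen, and has N2 and an unlabelled ring nitrogen as neighbours, while C8 carries a hydrogen and has N7 and an unlabelled ring carbon as neighbours. In the alkyne `Clc1cccc([C:9]#[CH:5])c1`, C9 carries a phenyl ring with a chlorine meta to the triple bond, and C5 carries a hydrogen. The step as drawn is `c1coc(-[c:3]2nc[cH:8][n:7][n:2]2)n1.Clc1cccc([C:9]#[CH:5])c1>>Clc1cccc(-[c:9]2[c:3](-c3ncco3)nc[cH:8][cH:5]2)c1.[N:2]#[N:7]`.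

The step drawn here, read from left to right, is a Diels-Alder reaction of a triazine or pyridazine with an alkyne in which dinitrogen leaves in the same kinetic step. From the saddle point the path followed at this level leads down to the aromatic ring and dinitrogen and passes the bicyclic adduct's geometry without stopping at a minimum.

The product side holds two molecules, the pyridine `Clc1cccc(-[c:9]2[c:3](-c3ncco3)nc[cH:8][cH:5]2)c1` and dinitrogen `[N:2]#[N:7]`. Two bonds are new there, C8-C5 and C3-C9. Two bonds are gone, C8-N7 and N2-C3. N2 and N7, neighbours in the triazine, are the two atoms of the dinitrogen molecule, joined by a triple bond. C5 and C9, the triple-bonded pair of the alkyne, are neighbouring atoms in the ring of the pyridine, which holds C3, C9, C5, C8 and the two unlabelled atoms of the triazine ring, one carbon and one nitrogen. The pyridine nitrogen is bonded to C3. The carbon with the phenyl ring is bonded to the carbon with the oxazole ring, and the two carbons with hydrogen are bonded to each other.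

The geometries come from B3LYP-D3(BJ)/def2-SVP and stay the same at both levels; the energies are electronic, in the gas phase; each reaction energy is taken between the separate, relaxed molecules of the two sides. For this step the calculation gives a reaction energy of -92.1 kcal/mol at B3LYP/def2-SVP and of -98.0 kcal/mol at B3LYP-D3(BJ)/def2-SVP: the reaction energy shifts by -5.9 kcal/mol. For this class (156 counted steps), the median shift is -3.9 kcal/mol and eight of ten fall between -5.6 kcal/mol and -2.8 kcal/mol; this step is among those counted and lies under that span. On a further step of the class, the reaction energy at B3LYP-D3(BJ)/def2-SVP is estimated as the one at B3LYP/def2-SVP less 3.9 kcal/mol, usually to within 1.7 kcal/mol, as far as that span reaches from the median; such a margin covers the move from one level to the other and says nothing of the error left at the second. Worked on this step, -92.1 kcal/mol less 3.9 kcal/mol makes -96.0 kcal/mol; at B3LYP-D3(BJ)/def2-SVP the calculation gives -98.0 kcal/mol, a gap of 2.0 kcal/mol, outside the margin.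

How often such an estimate holds was counted on some computed cases of the class; for further cases it may hold less often.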